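`CC[C@@]1(C=O)C[C@@H:4]2[C:8](=O)[O:2][C@H:5]1[CH:3]=[CH:9]2>>O=[C:8]=[O:2].CC[C@@]1(C=O)C[CH:4]=[CH:9][CH:3]=[CH:5]1`

`O=C[C@]1(c2ccccc2)C[C@@H:4]2[C:8](=O)[O:2][C@H:5]1[CH:3]=[CH:9]2>>O=[C:8]=[O:2].O=C[C@]1(c2ccccc2)C[CH:4]=[CH:9][CH:3]=[CH:5]1`

The pair shown is made of two reactions of a single class: each time, from left to right as drawn, a retro-Diels-Alder loss of carbon dioxide from the bicyclic adduct of a 2-pyrone and an alkene.

The ethyl member and the phenyl member have one bicyclic core on the left-hand side: the bridgehead carbons C4 and C5 are joined by three bridges of two atoms each. One bridge is the lactone unit, in which the carbonyl carbon C8 is bonded to C4 and the ring oxygen O2 is bonded to C5. Another is the alkene unit, in which C9 is bonded to C4 and C3 is bonded to C5. The third consists of a methylene carbon on C4 and a quaternary carbon on C5. The right-hand side of each reaction holds two molecules: carbon dioxide, which contains C8 and O2, and a cyclohexadiene, which contains the remaining ring carbons of the core. The bonds C4-C8 and C5-O2 are gone. C9-C3 drops to a single bond, while C4-C9, C3-C5 and O2-C8 each rise to a double bond. The one group that changes stands on the quaternary carbon, beside a formyl group: an ethyl group in the ethyl member, a phenyl group in the phenyl member. On the left-hand side, the carbon bearing this group is next to C5 and is linked to C4 through the methylene carbon. On the right-hand side, the group stands in the cyclohexadiene, and its carbon is again next to C5, now a member of the C3-C5 double bond.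

Lower means further towards the negative; at 1.0 kcal/mol or less apart, two reaction energies are too close to call; at neither level is a structure relaxed again: reactants and products stand as optimised at B3LYP-D3(BJ)/def2-SVP; either member's reaction energy is a difference between the separate, relaxed molecules of the two sides: right-hand side less left-hand side; neither the kind of energy nor the medium changes: each number is an electronic reaction energy in the gas phase.

At M06-2X/def2-TZVP the reaction energy of the ethyl member is -3.8 kcal/mol and that of the phenyl member -4.9 kcal/mol, so that the phenyl member lies 1.1 kcal/mol lower.

At ωB97M-V/def2-TZVP the ethyl member shows a reaction energy of -2.2 kcal/mol, the phenyl member one of -3.3 kcal/mol; the two differ by 1.1 kcal/mol, with the phenyl member the lower.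

The phenyl member's reaction energy less the ethyl member's equals the energy of an exchange on paper, in which the phenyl member's reaction runs forwards and the ethyl member's backwards.

As the level changes, the ethyl member's reaction energy shifts by +1.6 kcal/mol, the phenyl member's by +1.6 kcal/mol: the difference stays at -1.1 kcal/mol, the same to the tenth.

Within the class (115 counted pairs from 117 reactions), 0.2 kcal/mol is the median size of a difference's change, 1.5 kcal/mol that of a reaction energy's shift; in eight pairs out of ten the change is 0.4 kcal/mol or less; a lower member is named at M06-2X/def2-TZVP in 62 pairs; at ωB97M-V/def2-TZVP that member stays lower in 58, gives way in none, and the call is too close in 4; this pair is one of the pairs counted for the class.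

Given a further pair from this class, no correction is applied: the difference at M06-2X/def2-TZVP is taken over at ωB97M-V/def2-TZVP, and eight times out of ten that misses by 0.4 kcal/mol or less; of the 62 ranked pairs the ranking survives in 58; a difference changes by 0.2 kcal/mol in the median, a reaction energy on its own shifts by 1.5 kcal/mol: at least twice as much; agreement between the two settings is counted; the accuracy of either level is a separate matter.

In this pair the difference is the same to the tenth at both settings, within the rule's 0.4 kcal/mol; at M06-2X/def2-TZVP as at ωB97M-V/def2-TZVP, the lower reaction energy belongs to the phenyl member.

How often such an estimate holds was counted on some computed cases of the class; for further cases it may hold less often.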